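How high is the barrier of this step, and which of its many numbers do I quote?

Let us take it slowly, starting from the drawing: `C[C:7]1=[N+:5]([O-:6])CCC1.C/[CH:1]=[CH:2]\C=O>>C[C@:7]12CCC[N:5]1[O:6][C@@H:1](C)[C@H:2]2C=O`. C7 carries a methyl group and a double bond to N5. N5 carries the formal positive charge, and O6 on it carries the formal negative one. That first molecule is a five-membered ring. In the other molecule C1 carries a methyl group and C2 a formyl group, and the two groups stand cis across the double bond. Two bonds must form, C7-C2 and O6-C1, while C7-N5 and C2-C1 each drop to a single bond. The step drawn here, read from left to right, is a 1,3-dipolar cycloaddition of a nitrone to an alkene. The transition state here is endo, with the formyl group s-trans to the reacting C2-C1 double bond.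

The forecaster reasoned that C7 must become a quaternary carbon. From the structures one would expect its methyl group to press on the incoming C2. The cis alkene should add to that, and the forecaster judged that the barrier would exceed those of simple acyclic cases. The forecaster argued that trading a carbon-carbon pi bond and the nitrone pi system for two new sigma bonds should make the step strongly downhill. It expected the quaternary center of the fused bicyclic product to trim that gain.

Before comparing anything, we fix the terms: here the level is ωB97M-V/def2-TZVP//B3LYP-D3(BJ)/def2-SVP in the gas phase, energies are told in electronic energy and a barrier is measured from the separated molecules, save where something else is named. For the saddle point the calculation gives a barrier that comes to 5.6 kcal/mol in electronic energy above the separated molecules at ωB97M-V/def2-TZVP//B3LYP-D3(BJ)/def2-SVP in the gas phase. Turning to that height, the blind forecast of 17.5 kcal/mol for the barrier in electronic energy above the separated molecules at ωB97M-V/def2-TZVP//B3LYP-D3(BJ)/def2-SVP in the gas phase turned out 11.9 kcal/mol too high.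

Now we go through the kinds of energy. Zero-point energy is the vibrational energy that a molecule keeps even at absolute zero. With that term included, the step has a barrier that comes to 7.6 kcal/mol in electronic energy with zero-point energy above the separated molecules at ωB97M-V/def2-TZVP//B3LYP-D3(BJ)/def2-SVP in the gas phase. Enthalpy comes next, with a barrier that comes to 6.6 kcal/mol in enthalpy above the separated molecules at ωB97M-V/def2-TZVP//B3LYP-D3(BJ)/def2-SVP in the gas phase. Harmonic free energy brings a barrier that comes to 21.9 kcal/mol in free energy (harmonic, 1 atm) above the separated molecules at ωB97M-V/def2-TZVP//B3LYP-D3(BJ)/def2-SVP in the gas phase. Treating the low modes after Grimme, the step has a barrier that comes to 22.0 kcal/mol in free energy (low modes after Grimme, 1 atm) above the separated molecules at ωB97M-V/def2-TZVP//B3LYP-D3(BJ)/def2-SVP in the gas phase. The standard state comes last, and that change brings a barrier that comes to 20.2 kcal/mol in free energy (low modes after Grimme, 1 M) above the separated molecules at ωB97M-V/def2-TZVP//B3LYP-D3(BJ)/def2-SVP in the gas phase.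

So far every barrier has been counted from the separated molecules. The two partners can also sit together in a complex, and that minimum at the reactant end of the path is a starting point of its own. Counted from there, the step has a barrier that comes to 15.5 kcal/mol in electronic energy above the complex of the two partners at ωB97M-V/def2-TZVP//B3LYP-D3(BJ)/def2-SVP in the gas phase. With the low modes after Grimme, the same start gives a barrier that comes to 18.4 kcal/mol in free energy (low modes after Grimme, 1 atm) above the complex of the two partners at ωB97M-V/def2-TZVP//B3LYP-D3(BJ)/def2-SVP in the gas phase.

A separate question is how far apart the two zeros lie. Counted from the complex of the two partners the barrier in electronic energy at B3LYP-D3(BJ)/def2-SVP in the gas phase is 11.8 kcal/mol higher than counted from the separated molecules. One caution: in a basis of this size each partner borrows the other's basis functions once the two are close, which lowers the complex and the transition state by a few kcal/mol against the separated molecules (basis-set superposition).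

That leaves where the step leads. The step has a reaction energy of -14.9 kcal/mol in electronic energy between the minima at the two ends of the path at ωB97M-V/def2-TZVP//B3LYP-D3(BJ)/def2-SVP in the gas phase. The same path shows a reaction energy of -5.8 kcal/mol in electronic energy between the minima at the two ends of the path at B3LYP-D3(BJ)/def2-SVP in the gas phase. The two sides show a reaction energy of -28.2 kcal/mol in electronic energy between the separate, relaxed molecules of the two sides at ωB97M-V/def2-TZVP//B3LYP-D3(BJ)/def2-SVP in the gas phase. The blind forecast of -28.0 kcal/mol for the reaction energy in electronic energy between the separate, relaxed molecules of the two sides at ωB97M-V/def2-TZVP//B3LYP-D3(BJ)/def2-SVP in the gas phase turned out 0.2 kcal/mol too high, which counts as a hit.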